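How high is the barrier for `C[N:4](N)[CH2:7]C.N[CH:3]=[O:9]>>C[N:4](N)[CH:3](N)[O:9][CH2:7]C`, and how much does that number depend on the level of theory?

Start with the bonds that have to be made and broken. N4-C3 forms and C7-O9 forms. C7-N4 breaks, and C3-O9 drops to a single bond. Read across the arrow: the ethyl group has moved from N4 to O9, and C3 now carries N4, its amino group and O9. All of this happens in the same step, and at its saddle point the reacting atoms form a ring of four atoms: N4, C3, O9 and C7.

The drawn structures give no height for that saddle point, so an energy has to come from the calculation. The saddle point and the minima on both sides were optimised at B3LYP-D3(BJ)/def2-SVP in the gas phase, and that is the geometry's own level. Every other level you will meet is a single point on those structures. That leaves two questions. How high does the saddle point stand above the separated molecules at each level? And by how much, and in which direction, does each other level differ from the geometry's own?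

Unless something else is named, an energy here is an electronic energy at B3LYP-D3(BJ)/def2-SVP in the gas phase, and a barrier is counted from the separated molecules. For this step the calculation arrives at a barrier of 63.5 kcal/mol in electronic energy above the separated molecules at B3LYP-D3(BJ)/def2-SVP in the gas phase.

Now the single points, one functional after another. The first of them yields a barrier of 70.5 kcal/mol in electronic energy above the separated molecules at B3LYP/def2-SVP//B3LYP-D3(BJ)/def2-SVP in the gas phase. Next comes a barrier of 69.4 kcal/mol in electronic energy above the separated molecules at M06-2X/def2-TZVP//B3LYP-D3(BJ)/def2-SVP in the gas phase. The third single point gives a barrier of 67.9 kcal/mol in electronic energy above the separated molecules at ωB97M-V/def2-TZVP//B3LYP-D3(BJ)/def2-SVP in the gas phase.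

Now set each single point against the geometry's own level, taking them in the same order. Going from B3LYP-D3(BJ)/def2-SVP to B3LYP/def2-SVP//B3LYP-D3(BJ)/def2-SVP, in electronic energy in the gas phase, raises the barrier, counted from the separated molecules, by 7.0 kcal/mol. Next, going from B3LYP-D3(BJ)/def2-SVP to M06-2X/def2-TZVP//B3LYP-D3(BJ)/def2-SVP, in electronic energy in the gas phase, raises the barrier, counted from the separated molecules, by 6.0 kcal/mol. Finally, going from B3LYP-D3(BJ)/def2-SVP to ωB97M-V/def2-TZVP//B3LYP-D3(BJ)/def2-SVP, in electronic energy in the gas phase, raises the barrier, counted from the separated molecules, by 4.5 kcal/mol.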